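The drawn reaction, `COC[C:2]#[N+:1][S-:4].FC(F)(F)Oc1ccc([C:8]#[N:3])cc1>>COC[c:2]1[n:1][s:4][c:8](-c2ccc(OC(F)(F)F)cc2)[n:3]1`, places a methoxymethyl group on C2, the carbon of the nitrile sulfide, and a benzene ring on C8, the carbon of the cyano group. As drawn, from left to right, this step is a 1,3-dipolar cycloaddition of a nitrile sulfide to a cyano group. In the nitrile sulfide, C2 is triply bonded to N1, and N1 is bonded to S4; the drawing gives N1 a formal positive charge and S4 a formal negative charge. The methylene carbon on C2 bears the ether oxygen, and that oxygen bears a methyl group. In the second molecule, C8 is triply bonded to N3, and the benzene ring bears a trifluoromethoxy group at the position para to C8. The two ends of the nitrile sulfide are C2 and S4, and the two ends of the cyano group are C8 and N3. Two bonds form: C2-N3 links one end of the nitrile sulfide to the nitrogen of the cyano group, and S4-C8 links the other end to its carbon. C2-N1 and N3-C8 are drawn as triple bonds in the reactants and as ring bonds in the product. New in the product, `COC[c:2]1[n:1][s:4][c:8](-c2ccc(OC(F)(F)F)cc2)[n:3]1`, is a five-membered ring of C2, N1, S4, C8 and N3, with no formal charge on any atom; C2 bears the methoxymethyl group, C8 bears the benzene ring, and N1, S4 and N3 bear no substituent. The two barriers are taken from the separated molecules; one level serves throughout, B3LYP-D3(BJ)/def2-SVP in the gas phase, for geometries and harmonic frequencies too; in this class two molecules meet at the saddle point. Zero-point energy is what a molecule's vibrations keep at absolute zero; a barrier takes in its change from starting point to saddle point. This step shows 2.5 kcal/mol as electronic barrier and 3.2 kcal/mol with zero-point energy, hence a correction of +0.7 kcal/mol. 38 steps of the class are counted: their median correction is +0.9 kcal/mol, and four of five run from +0.6 kcal/mol to +1.3 kcal/mol; this step's correction lies inside that range. Add 0.9 kcal/mol to a further step's electronic barrier to estimate its barrier with zero-point energy; of the class's counted steps at least four in five lay within the margin, 0.4 kcal/mol. Applied here the rule yields 3.4 kcal/mol, the calculation 3.2 kcal/mol; that leaves 0.2 kcal/mol, which is inside the margin.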